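`[CH3:3][OH:6].Cc1cccc(/[CH:7]=[N:5]/C)c1>>[CH2:3]=[O:6].Cc1cccc([CH2:7][NH:5]C)c1`

`[CH3:3][OH:6].C/[N:5]=[CH:7]/c1cccc(OC(F)(F)F)c1>>[CH2:3]=[O:6].C[NH:5][CH2:7]c1cccc(OC(F)(F)F)c1`

The two reactions drawn here belong to one class: read from left to right, each is an uncatalysed transfer of two hydrogens from an alcohol to an imine.

Both reactions share the same alcohol, methanol, and the same reacting unit in the imine. In methanol, C3 bears three hydrogens, H3 among them, and is singly bonded to O6, which bears H6. In the imine, C7 carries one hydrogen and a benzene ring and is doubly bonded to N5, which carries a methyl group. In the methyl member and the trifluoromethoxy member alike, H6 passes from O6 to N5 and H3 passes from C3 to C7. The bonds O6-H6 and H3-C3 break, while H6-N5 and H3-C7 form. C3-O6 rises to a double bond and C7-N5 drops to a single bond. The one group that is changed stands on the ring, meta to the ring carbon that carries C7: a methyl group in the methyl member, and a trifluoromethoxy group, bound to the ring through its oxygen, in the trifluoromethoxy member. This group lies on no atom that gains or loses a bond and on no atom next to one; three bonds separate the ring carbon bearing it from C7. Each member yields formaldehyde, with C3 and O6 doubly bonded, and a secondary amine: N5 bears the former H6, its methyl group and C7, and C7 is a methylene carbon between N5 and the substituted ring.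

No lower barrier is named where the two lie within 1.0 kcal/mol; every barrier below is computed at B3LYP-D3(BJ)/def2-SVP in the gas phase; no structure is optimised anew for the other kind of energy: geometries and harmonic frequencies are those of B3LYP-D3(BJ)/def2-SVP; either member's barrier starts from the separated molecules; a free energy here means 298.15 K and an ideal gas at 1 atm for every molecule; at the saddle point the two molecules move as one: of two molecules' translation and rotation only one molecule's is left, and the free energy counts that loss where the electronic energy does not.

In electronic energy the barrier is 20.9 kcal/mol for the methyl member and 21.4 kcal/mol for the trifluoromethoxy member: 0.5 kcal/mol apart, and so too close to call.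

In free energy one finds a barrier of 30.2 kcal/mol for the methyl member and of 31.5 kcal/mol for the trifluoromethoxy member, a gap of 1.3 kcal/mol with the methyl member as the lower.

The methyl member's barrier moves by +9.3 kcal/mol from electronic energy to free energy, the trifluoromethoxy member's by +10.1 kcal/mol; the gap between the two, counted as the trifluoromethoxy member's barrier less the methyl member's, changes from +0.5 kcal/mol to +1.3 kcal/mol, by 0.8 kcal/mol.

Among 166 counted pairs that 154 reactions of the class form, the same change of the kind of energy moves a barrier by 10.4 kcal/mol in the median and a pair's gap by 0.5 kcal/mol, sizes without sign; eight of ten gaps move by 0.9 kcal/mol or less; of the 95 pairs whose gap is called in electronic energy, the order is kept in free energy by 77, turned round by none and too close to call for 18; this pair is one of those counted.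

With a further pair of the class in view, the gap in electronic energy carries over to free energy as it is, within 0.9 kcal/mol in eight cases of ten; against a gap's 0.5 kcal/mol, a barrier's own median move is 10.4 kcal/mol: twice as much or more; none of these numbers says how accurate the harmonic treatment is.

Worked on this pair: a move of 0.8 kcal/mol, within the 0.9 kcal/mol that eight of ten keep; too close to call in electronic energy, the pair's order is called in free energy: the methyl member has the lower barrier.

How often such an estimate holds was counted on some computed cases of the class; for further cases it may hold less often.

Outside that comparison, on the same geometries, the more reliable ωB97M-V/def2-TZVP gives electronic barriers of 31.1 kcal/mol for the methyl member and 32.0 kcal/mol for the trifluoromethoxy member.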